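`CCOc1ccc(-[c:3]2[n:9][s:6][c:5](=O)[o:2]2)s1`

The starting molecule has a five-membered ring made of two carbons, a nitrogen, a sulfur and an oxygen. C3 carries a thiophene ring, which in turn bears an ethoxy group, and C3 is bonded to N9 and O2. C5 carries the carbonyl oxygen and is bonded to S6 and O2. N9 and S6 are bonded to each other.

The step as drawn is `CCOc1ccc(-[c:3]2[n:9][s:6][c:5](=O)[o:2]2)s1>>CCOc1ccc([C:3]#[N+:9][S-:6])s1.O=[C:5]=[O:2]`. As drawn, from left to right, this step is a loss of carbon dioxide from a 1,3,4-oxathiazol-2-one to a nitrile sulfide.

Two bonds break, C3-O2 and S6-C5. In the product, C3-N9 is drawn as a triple bond, N9 carries a positive formal charge and S6 a negative one. The atoms C5 and O2 leave as carbon dioxide.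

How high is the saddle point that separates these two ends? The level is ωB97M-V/def2-TZVP//B3LYP-D3(BJ)/def2-SVP in the gas phase and the energies are given in electronic energy, unless something else is named; a barrier is counted from the reactant at its lowest located minimum. The step has a barrier of 41.2 kcal/mol in electronic energy above the reactant at its lowest located minimum at ωB97M-V/def2-TZVP//B3LYP-D3(BJ)/def2-SVP in the gas phase.

Is there a second place from which to count? The minimum at the reactant end of the path is a starting point of its own. From that minimum, the calculation finds a barrier of 40.2 kcal/mol in electronic energy above the minimum at the reactant end of the path at ωB97M-V/def2-TZVP//B3LYP-D3(BJ)/def2-SVP in the gas phase.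

What do other levels of theory give for the same structures? In the calculation, keeping the structures of the saddle point and of the minima on both sides as B3LYP-D3(BJ)/def2-SVP gave them, the barrier in electronic energy above the reactant at its lowest located minimum in the gas phase is 33.7 kcal/mol at B3LYP-D3(BJ)/def2-SVP, 41.7 kcal/mol at M06-2X/6-31G(d), 39.8 kcal/mol at PBE0-D3(BJ)/def2-SVP, 40.2 kcal/mol at PBE0-D3(BJ)/def2-TZVP and 41.2 kcal/mol at ωB97M-V/def2-TZVP.

How far does each level move the barrier away from the value of the geometry's own level? Taking the levels in turn, set against B3LYP-D3(BJ)/def2-SVP, M06-2X/6-31G(d)//B3LYP-D3(BJ)/def2-SVP raises the barrier, counted from the reactant at its lowest located minimum, by 8.0 kcal/mol, both in electronic energy in the gas phase. Next, set against B3LYP-D3(BJ)/def2-SVP, PBE0-D3(BJ)/def2-SVP//B3LYP-D3(BJ)/def2-SVP raises the barrier, counted from the reactant at its lowest located minimum, by 6.1 kcal/mol, both in electronic energy in the gas phase. Last, set against B3LYP-D3(BJ)/def2-SVP, PBE0-D3(BJ)/def2-TZVP//B3LYP-D3(BJ)/def2-SVP raises the barrier, counted from the reactant at its lowest located minimum, by 6.5 kcal/mol, both in electronic energy in the gas phase.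

What happens when a continuum surrounds the molecule? For the polar of the two media, going from the gas phase to a conductor-like polarizable continuum model of acetonitrile at B3LYP-D3(BJ)/def2-SVP, in electronic energy, lowers the barrier, counted from the reactant at its lowest located minimum, by 3.1 kcal/mol, and going from the gas phase to the SMD (solvation model based on density) continuum model of acetonitrile at B3LYP-D3(BJ)/def2-SVP, in electronic energy, lowers the barrier, counted from the reactant at its lowest located minimum, by 2.8 kcal/mol. For the other medium, going from the gas phase to a conductor-like polarizable continuum model of toluene at B3LYP-D3(BJ)/def2-SVP, in electronic energy, lowers the barrier, counted from the reactant at its lowest located minimum, by 1.6 kcal/mol, and going from the gas phase to the SMD (solvation model based on density) continuum model of toluene at B3LYP-D3(BJ)/def2-SVP, in electronic energy, lowers the barrier, counted from the reactant at its lowest located minimum, by 1.5 kcal/mol.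

Where does the step lead? It ends in the nitrile sulfide `CCOc1ccc(C#[N+][S-])s1` and carbon dioxide, `O=C=O`. The step has a reaction energy of 8.1 kcal/mol in electronic energy between the minima at the two ends of the path at B3LYP-D3(BJ)/def2-SVP in the gas phase. The step has a reaction energy of 17.8 kcal/mol in electronic energy between the minima at the two ends of the path at ωB97M-V/def2-TZVP//B3LYP-D3(BJ)/def2-SVP in the gas phase.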